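The bonds that have to be broken in `CC[C:6]1=[C:4](C)[O:9][C:7](=[O:5])[C:8]1=[O:3]>>CC[C:6]([C:4](C)=[O:9])=[C:8]=[O:3].[C-:7]#[O+:5]` are O9-C7 and C7-C8, and no bond forms between atoms that are unbonded in the reactant. As drawn, from left to right, this step is a loss of carbon monoxide from a furan-2,3-dione to an alpha-oxoketene. The reactant `CC[C:6]1=[C:4](C)[O:9][C:7](=[O:5])[C:8]1=[O:3]` is a five-membered ring of C6, C4, O9, C7 and C8, in which O9 is the one oxygen and the other four ring atoms are carbon. A double bond joins C6 and C4. C6 bears an ethyl group and C4 a methyl group, and neither ring carbon carries a hydrogen. C7 and C8 are neighbouring carbonyl carbons: C7 bears O5 and is bonded to the ring oxygen O9, while C8 bears O3 and is bonded to C6. Both bonds that break end at C7, so C7 departs with O5 and the ring opens, leaving O9, C4, C6 and C8 as one chain. One molecule thus gives two. Along that chain, C6-C4 drops to a single bond, while O9-C4 and C8-C6 each rise to a double bond. C7-O5 rises to a triple bond. O3 is drawn doubly bonded to C8 on both sides of the arrow. No hydrogen moves, and the ethyl and methyl groups stay on their carbons. What is new in `CC[C:6](=[C:8]=[O:3])[C:4](C)=[O:9]` is a ketone carbonyl at C4 and a ketene unit in which C8 stands between C6 and O3, with a double bond to each. The second product, `[C-:7]#[O+:5]`, is carbon monoxide, drawn with a formal negative charge on C7 and a formal positive charge on O5. B3LYP-D3(BJ)/def2-SVP for energies, geometries and harmonic frequencies alike, an ideal gas at 298.15 K and 1 atm; in this class one molecule passes through the saddle point, and barriers count from the reactant at its lowest located minimum. A Gibbs free energy of activation adds to the electronic barrier the changes in zero-point energy, thermal enthalpy and, times minus the temperature, entropy. The barrier goes from 32.1 kcal/mol in electronic energy to 28.4 kcal/mol in free energy: by -3.7 kcal/mol. By itself the entropy term is -1.6 kcal/mol: on one molecule's way to the saddle point, translation and nearly all rotation stay as they were. Over 313 counted reactions of the class: a median of -4.0 kcal/mol, -4.5 kcal/mol to -3.2 kcal/mol for four in five; here it lies inside that range. A margin of 0.8 kcal/mol around the electronic barrier less 4.0 kcal/mol took in at least four in five of these reactions: keep it for a further reaction. Here: 32.1 kcal/mol less 4.0 kcal/mol leaves 28.1 kcal/mol, against 28.4 kcal/mol computed: 0.3 kcal/mol apart, inside the margin.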